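`CC(=O)C1=CC(=O)[CH:2]=[CH:9]C1=O.FC(F)(F)[C:5](=[O:1])[O:8][OH:6]`

Let us start with what stands on the board. The first molecule is built on a six-membered ring with two ring carbonyl groups and a second carbon-carbon double bond. C2 and C9 are joined by a double bond, and each has a ring carbonyl group as its neighbour. The carbonyl group beside C9 leads on to the ring carbon that carries the acetyl group. On the partner, C5 bears the trifluoromethyl group and is doubly bonded to O1, and the chain O8, O6, H6 runs off it. We write the step out in full: `CC(=O)C1=CC(=O)[CH:2]=[CH:9]C1=O.FC(F)(F)[C:5](=[O:1])[O:8][OH:6]>>CC(=O)C1=CC(=O)[C@@H:2]2[C@H:9](C1=O)[O:6]2.FC(F)(F)[C:5]([OH:1])=[O:8]`.

The step drawn here, read from left to right, is an epoxidation of an alkene by a peracid (the Prilezhaev reaction).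

The drawing tells us what has to change. C2-O6 and C9-O6 form, O6-O8 and O6-H6 break, and H6-O1 forms. C2-C9 drops to a single bond. On the partner, C5-O1 drops to a single bond and O8-C5 rises to a double bond.

Now the forecaster's thinking from these structures. The forecaster pictured O6 reaching C2 and C9 at once through one transition state, so the path should run in one stage. The forecaster reasoned that C2 and C9 were electron-poor between their carbonyl groups, which would make the alkene a reluctant partner for an electrophilic oxygen donor. The barrier should therefore stand above that for an ordinary olefin. The forecaster expected the trifluoromethyl group to compensate for this in part. The forecaster expected a late transition state because the alkene was a poor nucleophile. The new carbon-oxygen bonds should be well developed at the saddle point, and the oxygen-oxygen bond should be largely broken. The forecaster pictured the hydrogen shift as a single motion, and it reasoned that O6-H6 and H6-O1 should change together.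

We walk the path now, and first we fix our terms: here the level is B3LYP-D3(BJ)/def2-SVP in the gas phase, energies are told in electronic energy and a barrier is measured from the complex of the two partners, save where something else is named. Charges are IAO charges and bond orders are Wiberg bond orders in the IAO basis.

Where does the saddle point sit on the way? 45% of the stretch of the path in which the bonds change lies before the transition state. For its height the calculation gives a 31.8 kcal/mol barrier in electronic energy above the complex of the two partners at ωB97M-V/def2-TZVP//B3LYP-D3(BJ)/def2-SVP in the gas phase. The path itself has a 23.4 kcal/mol barrier in electronic energy above the complex of the two partners at B3LYP-D3(BJ)/def2-SVP in the gas phase. The blind forecast of 25.0 kcal/mol for the barrier in electronic energy above the complex of the two partners at B3LYP-D3(BJ)/def2-SVP in the gas phase lies 1.6 kcal/mol over the calculated value and counts as a hit.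

We look at the bonds around O6. At 50% of the stretch of the path in which the bonds change, the electronic energy at B3LYP-D3(BJ)/def2-SVP in the gas phase is 23.2 kcal/mol above the complex of the two partners, with C2-O6 at 2.00 Å (bond order 0.37), C9-O6 at 1.95 Å (0.40), H6-O1 at 1.57 Å (0.19), O6-H6 at 1.03 Å (0.67), O6-O8 at 1.91 Å (0.43).

How far along does the saddle point stand? The blind forecast that the transition state would be late does not hold: judged by how far the bond changes have come at the transition state, 31% on average (under 40% early, over 60% late), the transition state is early; the per cent of the stretch says where it lies on the way, which is another measure.

How does the path run as a whole? The blind forecast that the path would run in one stage holds: along the path the bonds change in one stage.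

What do the two new bonds to O6 do relative to each other? Along the path C9-O6 and C2-O6 change together.

Where does O6-O8 reach the middle of its change? O6-O8 has made half of its change by 45% of the stretch of the path in which the bonds change.

And H6-O1? H6-O1 has made half of its change by 78% of that stretch.

Set O6-O8 beside that bond. Along the path H6-O1 lags behind O6-O8.

For the pair of bonds at H6, the blind forecast that the two bonds would change together along the path holds: along the path H6-O1 and O6-H6 change together.

The next look goes to O1 and H6. At 98% of the stretch of the path in which the bonds change, the electronic energy at B3LYP-D3(BJ)/def2-SVP in the gas phase is 19.9 kcal/mol below the complex of the two partners, with C2-O6 at 1.61 Å (bond order 0.83), C9-O6 at 1.56 Å (0.85), H6-O1 at 1.00 Å (0.70), O6-H6 at 1.61 Å (0.15), O6-O8 at 2.28 Å (0.03). At 98% of that stretch the path is not yet at its end: the energy there lies 31.0 kcal/mol above the minimum at the product end of the path. The calculation gives a reaction energy that comes to -50.9 kcal/mol in electronic energy between the minima at the two ends of the path at B3LYP-D3(BJ)/def2-SVP in the gas phase.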